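Two reactions to keep side by side: the fluoro member, `F[C:5](=[CH2:3])[CH:8]=[O:6].C1CO[CH:2]=[CH:4]C1>>F[C:5]1=[CH:8][O:6][C@H:4]2CCCO[C@H:2]2[CH2:3]1`, and the chloro member, `Cl[C:5](=[CH2:3])[CH:8]=[O:6].C1CO[CH:2]=[CH:4]C1>>Cl[C:5]1=[CH:8][O:6][C@@H:4]2CCCO[C@@H:2]2[CH2:3]1`. The two reactions shown share their class: either one, taken from left to right as drawn, is a hetero-Diels-Alder reaction of a heterodiene with an alkene.

The one change: C5 carries a fluoro group in the fluoro member and a chloro group in the chloro member. On the left-hand side of each reaction stand two molecules. One is an open chain: C3, a methylene end, is double-bonded to C5, C5 carries the halogen and is joined to C8, and C8 is an aldehyde carbon double-bonded to O6. The other is a six-membered ring holding one oxygen, with a double bond C2-C4, and C2 is the carbon next to that ring oxygen. On the right-hand side stands one molecule with two fused six-membered rings. Two bonds are new: C3-C2 forms and O6-C4 forms, closing a ring of C2, C3, C5, C8, O6 and C4. C3-C5, C8-O6 and C2-C4 each drops to a single bond. C5-C8 rises to a double bond. On both sides the halogen sits on C5, an atom whose bonds change, at the shared end of C3-C5 and C5-C8, and next to C3, a carbon of the new bond C3-C2.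

The four reaction energies are electronic energies, computed at B3LYP-D3(BJ)/def2-SVP; both reaction energies are defined alike: the difference between the separate, relaxed molecules of the two sides, with the left-hand side subtracted; a difference of 1.0 kcal/mol or less is too close to call; above that, the lower reaction energy is the more negative or less positive one; the four numbers rest on the structures optimised in the gas phase. In the gas phase the fluoro member shows a reaction energy of -23.9 kcal/mol, the chloro member one of -31.3 kcal/mol, so that the chloro member lies 7.4 kcal/mol lower. The fluoro member's reaction energy in a conductor-like polarizable continuum model of toluene amounts to -23.2 kcal/mol, the chloro member's to -30.7 kcal/mol; the difference comes to 7.5 kcal/mol, and the lower value belongs to the chloro member. Subtracting the fluoro member's reaction energy from the chloro member's gives the energy of a formal exchange: the chloro member's reaction forwards, the fluoro member's backwards. The step from the gas phase to the conductor-like model of toluene changes the reaction energy of the fluoro member by +0.7 kcal/mol and that of the chloro member by +0.6 kcal/mol; the difference was -7.4 kcal/mol and becomes -7.5 kcal/mol: a change of 0.1 kcal/mol. From 141 reactions of this class 112 pairs were formed and counted: signs aside, the median is 1.4 kcal/mol for a reaction energy's shift and 0.3 kcal/mol for a difference's change, and 0.7 kcal/mol bounds the change in eight pairs out of ten; ranking is possible in the gas phase for 76 pairs: in the conductor-like model of toluene the ranking comes out the same in 74, opposite in none, too close to call in 2; this pair was itself counted for the class. If a further pair from the class is to be judged, the difference in the conductor-like model of toluene can be put equal to the one in the gas phase, a rule that is off by 0.7 kcal/mol or less eight times out of ten; of the 76 ranked pairs the ranking survives in 74; single reaction energies are shifted at least twice as much, 1.4 kcal/mol against 0.3 kcal/mol in the median; agreement between the two settings is counted; the accuracy of the continuum model is a separate matter. In this pair the difference changes by 0.1 kcal/mol, within the rule's 0.7 kcal/mol; in the gas phase as in the conductor-like model of toluene, the lower reaction energy belongs to the chloro member.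

How often such an estimate holds was counted on some computed cases of the class; for further cases it may hold less often.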